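`c1c(cc2/C(=C/c3cc4c(C[CH2:6][N:2]([CH2:1]4)[C:5](=[O:4])[CH3:3])[nH]3)C(Nc2c1)=O)OC(C)C`

A student points at this drawing and asks: how much energy does it take to turn the acetyl group? Let us walk there. Start at the isopropyl ether at one end. Its oxygen sits on the benzene ring of an oxindole, whose five-membered ring holds a carbonyl and a ring nitrogen bearing hydrogen. From that five-membered ring a carbon-carbon double bond runs out to a methine carbon, and that carbon is bonded to a pyrrole. The pyrrole is fused to a six-membered ring, and there we meet C1, a methylene on the pyrrole, then N2, then C6, a methylene that leads through a further methylene back to the pyrrole. N2 carries the acetyl group: C5 with O4 and the methyl C3. The moving part is C5-N2. The step is a turn about the carbon-nitrogen bond of a tertiary amide. The ring keeps C1 and C6 tied to N2 throughout, while O4 and C3 swing around. Both geometries and energies were produced by OrbMol v2 (a neural network potential). A forecast came first, written blind from the drawing.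

The forecaster began from the amide: the nitrogen lone pair was shared into the carbonyl, which held C5-N2 partly double and the group nearly planar, and the turn had to break that overlap. C1 and C6 looked like similarly crowded secondary carbons, with the differences lying further out in the ring, so the two end rotamers were taken to be almost equal in energy, and the oxindole portion was judged too remote to do more than pull weakly through the bonds. At the transition state the acetyl plane was pictured standing roughly perpendicular to its original plane, with N2 pyramidal and its lone pair placed to avoid repulsion with O4. The six-membered ring was thought to hold the angle at N2 fairly tight and still let the nitrogen pyramidalise. In the gas phase nothing surrounded the molecule to support the polar planar ground form, so the forecaster took the barrier to be lower than in a polar medium, with relief of strain between the methyl C3 and the neighbouring ring methylene taking off a little further. The axis was expected to stretch toward a single bond to a pyramidal nitrogen.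

Now for the calculation, which answers the student's question. Gas-phase electronic energy is meant, counted from the starting minimum, save where noted. The turn crosses a saddle point 15.5 kcal/mol above the start in electronic energy, which comes with a barrier of 15.3 kcal/mol in free energy at 298 K, Grimme's treatment of low modes. One initial conformer stands behind the barrier. Set that beside the forecast. The forecast of 15.0 kcal/mol for the barrier in electronic energy was 0.5 kcal/mol too low. Now compare the two ends. The end lies at 0.3 kcal/mol in electronic energy against the start, which counts as level. The free energy of the step at 298 K comes to 0.4 kcal/mol. Next, watch the atoms around N2. The side of O4 is held by C6 before the turn and by C1 after the turn. At the saddle point the dihedral angle O4-C5-N2-C6 comes to 62°; it is about 0° before the turn and about -175° after the turn. The dihedral angle O4-C5-N2-C1 runs from about 175° through -61° at the transition state to about -5°. At the transition state C6 and C1 straddle the carbonyl plane and lean toward O4. The total of the bond angles around N2 goes from 359° before the turn to about 330° at the saddle point and to 360° after the turn. Turn to the axis. C5-N2 is 1.36 Å before the turn, 1.45 Å at the saddle point and 1.36 Å after the turn. For the axis at the transition state the guess, 1.45 Å, equals what was computed. The rest of the acetyl group comes along. C5-O4 moves from 1.22 Å through 1.20 Å at the saddle to 1.22 Å. C5-C3 goes from 1.51 Å before the turn to 1.50 Å in the transition structure and to 1.51 Å after the turn. The potential stands in for ωB97M-V in def2-TZVPD. This account covers the path traced above. Only one of the two ways over the top was calculated.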